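Which bonds have to be made and which broken in `CC[C:9](C(=O)OC)=[N+:3]=[N-:6].C1[CH:1]=[CH:4]1>>CC[C@:9]1(C(=O)OC)[N:3]=[N:6][C@H:4]2C[C@@H:1]12`? As drawn, from left to right, this step is a 1,3-dipolar cycloaddition of a diazo compound to an alkene. Start with the left-hand molecule, `CC[C:9](=[N+:3]=[N-:6])C(=O)OC`. C9 is the diazo carbon: it carries an ethyl group and a methyl ester group, and you find it double-bonded to N3. N3 bears a formal plus charge, and the end atom N6 bears a formal minus charge. The right-hand molecule, `[CH:4]1=[CH:1]C1`, is cyclopropene: a three-membered ring of C1, C4 and a methylene carbon, with a double bond between C1 and C4 and a hydrogen on each of those two atoms. What do you find on the product side, `CC[C@:9]1(C(=O)OC)[N:3]=[N:6][C@H:4]2C[C@H:1]21`? Two new bonds: C9-C1 forms, and N6-C4 forms. Which bonds are gone? As drawn, no bond breaks outright. Instead, C9-N3 drops to a single bond, and C1-C4 drops to a single bond. Where are the formal charges? N3 and N6 carry none in the product. Now count the rings: the new one has five members, C9, N3, N6, C4 and C1, and it shares the C1-C4 bond with the three-membered ring. C9, C4 and C1 are each drawn as stereocentres in the product. Both reaction energies are differences between the separate, relaxed molecules of the two sides, product side less reactant side; in this class two molecules become one; energies, geometries and harmonic frequencies alike come from B3LYP-D3(BJ)/def2-SVP, gas phase; each species counts as an ideal gas at 1 atm, 298.15 K. In electronic energy the reaction energy is -52.6 kcal/mol, in free energy -33.7 kcal/mol: this step's correction comes to +18.9 kcal/mol. +15.4 kcal/mol is the entropy term by itself: two freely moving molecules have become one, which trades translation and rotation for vibration; zero-point energy and thermal enthalpy make up the other +3.5 kcal/mol of the correction. Taking every class together, over 22,021 computed steps in which two molecules become one, none larger than 28 non-hydrogen atoms, the median correction is +18.1 kcal/mol, four in five from +16.1 kcal/mol to +19.7 kcal/mol; where no class is known, add 18.1 kcal/mol to the electronic reaction energy and keep a margin of 2.0 kcal/mol. That margin comes from the classes counted, most of them cycloadditions, and does not hold for every class: many steps that join two molecules add only about 15 kcal/mol. Among 719 counted steps of this class the median correction is +18.4 kcal/mol; +17.2 kcal/mol to +19.5 kcal/mol holds four in five; the step told here stands inside that range. To estimate the reaction energy in free energy of a further step of this class, add 18.4 kcal/mol to its electronic reaction energy and allow 1.2 kcal/mol (how far that range reaches from its median); such a margin covers the correction alone and says nothing of how accurate either reaction energy is. The coarser rule, worked on this step, gives -34.5 kcal/mol where the calculation has -33.7 kcal/mol: 0.8 kcal/mol apart, inside the coarser rule's margin of 2.0 kcal/mol. The class's rule yields -52.6 kcal/mol plus 18.4 kcal/mol, that is -34.2 kcal/mol, and leaves 0.5 kcal/mol to the computed -33.7 kcal/mol: inside the class's margin of 1.2 kcal/mol; of the two the class's rule lands nearer.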